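In `C[C:9](C)=[CH:7][CH2:8][S@:5](C)=[N:3]C(=O)C(F)F>>C[C:9](C)([CH:7]=[CH2:8])[N:3](C(=O)C(F)F)[S:5]C`, the left side has S5 carrying a methyl group, the methylene carbon C8 and a double bond to N3, and N3 carries a difluoroacetyl group. The step drawn here, read from left to right, is a [2,3] rearrangement of an allyl sulfilimine to an N-allyl sulfenamide. The molecule on the left, `C[C:9](C)=[CH:7][CH2:8][S@:5](C)=[N:3]C(=O)C(F)F`, has a chain running from S5 through C8 to C7, which bears one hydrogen and is double-bonded to C9, and C9 holds two methyl groups. S5 is drawn with a defined configuration on this side and none on the other. The molecule on the right, `[CH2:8]=[CH:7][C:9](C)(C)[N:3]([S:5]C)C(=O)C(F)F`, has N3 bonded to three partners: S5, the carbonyl carbon of the difluoroacetyl group, and C9. S5 holds N3 and its methyl group, and the sulfur-nitrogen bond is drawn single where the left side draws it double. C9 carries its two methyl groups, N3 and C7. The new bond is C9-N3, between the nitrogen and the dimethyl-bearing end of the chain. C8-S5 breaks, and C8 becomes a methylene end. C7-C8 rises to a double bond, and C9-C7 drops to a single bond.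

Electronic energies in the gas phase are used throughout; the geometries come from B3LYP-D3(BJ)/def2-SVP and stay the same at both levels; a reaction energy is the difference between the reactant and the product, each at its lowest located minimum. This step's reaction energy is -15.0 kcal/mol at B3LYP-D3(BJ)/def2-SVP and -6.3 kcal/mol at B3LYP-D3(BJ)/def2-TZVP; that is a shift of +8.7 kcal/mol. Over 70 counted steps of this class, the shift has a median of +8.7 kcal/mol, eight of ten from +7.9 kcal/mol to +9.6 kcal/mol; among those counted, this step lies inside that span. For a further step of this class, the reaction energy at B3LYP-D3(BJ)/def2-TZVP is estimated as the one at B3LYP-D3(BJ)/def2-SVP plus 8.7 kcal/mol, give or take 0.9 kcal/mol (how far that span reaches from its median); the margin is on the shift between the two levels alone, not on how accurate either level is. Worked on this step, -15.0 kcal/mol plus 8.7 kcal/mol makes -6.3 kcal/mol: the value at B3LYP-D3(BJ)/def2-TZVP, to the tenth; taken over unchanged, the value at B3LYP-D3(BJ)/def2-SVP would lie 8.7 kcal/mol from the one at B3LYP-D3(BJ)/def2-TZVP.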